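`C[C:4][O:7]C.Fc1cc(F)cc([SiH3:5])c1`

On the left of the drawing, a methyl group and a methoxy group sit on the reacting carbon C4, and a phenyl ring with two fluorine substituents sits on the reacting silicon Si5: `C[C:4][O:7]C.Fc1cc(F)cc([SiH3:5])c1>>C[C@@H:4]([O:7]C)[SiH2:5]c1cc(F)cc(F)c1`. The step drawn here, read from left to right, is an insertion of a singlet carbene into the Si-H bond of a hydrosilane. Of the two molecules on the left, `C[C:4][O:7]C` is the carbene, with C4 as its two-coordinate carbon and O7 as the methoxy oxygen attached to it. The other molecule, `Fc1cc(F)cc([SiH3:5])c1`, is the hydrosilane. The two ring positions flanking the silicon-bearing carbon carry hydrogen, and the fluorine atoms stand meta to silicon, at neither of the reacting atoms. Si5 bears three hydrogens as drawn, and H5 is the one that takes part in the bond changes. The right-hand side holds a single molecule, `C[O:7][C@H:4](C)[SiH2:5]c1cc(F)cc(F)c1`. Two bonds are new there, C4-Si5 and C4-H5, and both end at the former carbene carbon. One bond is gone, Si5-H5, whose two atoms are each bonded to C4 on the product side. C4 is four-coordinate in the product, with four different groups attached, and the drawing gives it as one defined configuration at that stereocentre. No atom on either side carries a formal charge. Both reaction energies are taken between the separate, relaxed molecules of the two sides, the reactant side's energy being taken off the product side's; a single level serves throughout, B3LYP-D3(BJ)/def2-SVP in the gas phase, for geometries and harmonic frequencies too; throughout this class two molecules become one; each species counts as an ideal gas at 1 atm, 298.15 K. This step's reaction energy: -68.0 kcal/mol in electronic energy, -49.8 kcal/mol in free energy; the correction is +18.2 kcal/mol. The entropy term alone comes to +13.8 kcal/mol: the product is one molecule where two moved and turned freely, and that motion is now vibration; the rest of the correction, +4.4 kcal/mol, is zero-point energy and thermal enthalpy. Over all 22,021 computed steps in which two molecules become one, whatever their class, none larger than 28 non-hydrogen atoms, the median correction is +18.1 kcal/mol, four in five from +16.1 kcal/mol to +19.7 kcal/mol; for a step whose class is not counted, that gives: electronic reaction energy plus 18.1 kcal/mol, margin 2.0 kcal/mol. The margin is too narrow for some kinds of joining, though, whose correction is only about 15 kcal/mol. For the 39 steps counted in this class alone the correction has a median of +16.8 kcal/mol and spans +15.1 kcal/mol to +18.3 kcal/mol in four cases of five; this step lies inside that range. With the class known, add 16.8 kcal/mol to a further step's electronic reaction energy to get the one in free energy, with a margin of 1.7 kcal/mol, that range's farthest reach from its median; it is the correction's spread that the margin measures: how accurate the reaction energy is at this level is another matter. For this step the count of molecules alone leads to -49.9 kcal/mol, the calculation to -49.8 kcal/mol: a gap of 0.1 kcal/mol, inside the count's margin of 2.0 kcal/mol. With the class's median instead, -68.0 kcal/mol plus 16.8 kcal/mol makes -51.2 kcal/mol, 1.4 kcal/mol away from the computed -49.8 kcal/mol, inside the class's margin of 1.7 kcal/mol; on this step the rule by the count of molecules is the closer of the two.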